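`FC(F)(F)[C:9]([CH:10]=[C:6]=[O:1])=[O:2].[CH2:4]=[O:8]>>FC(F)(F)[C:9]1=[CH:10][C:6](=[O:1])[O:8][CH2:4][O:2]1`

`c1ccc([C:9]([CH:10]=[C:6]=[O:1])=[O:2])cc1.[CH2:4]=[O:8]>>c1ccc([C:9]2=[CH:10][C:6](=[O:1])[O:8][CH2:4][O:2]2)cc1`

The two reactions shown share their class: either one, taken from left to right as drawn, is a [4+2] cycloaddition of an alpha-oxoketene with a carbonyl compound to a 1,3-dioxin-4-one.

The trifluoromethyl member and the phenyl member share one reacting skeleton. On the left-hand side of each stand two molecules. One is formaldehyde, with its double bond C4-O8. The other is an alpha-oxoketene: the ketene chain of O1, C6 and C10 is joined through C10 to C9, a ketone carbon whose oxygen is O2. On the right-hand side of each stands a single molecule, with a six-membered ring of C9, C10, C6, O8, C4 and O2, and with O1 as a carbonyl oxygen on C6. The right-hand side has two bonds that the left-hand side lacks: O2-C4 and C6-O8 form, and they close the ring. C9-C10 rises to a double bond, while O2-C9, C10-C6 and C4-O8 each drop to a single bond. The one group that is changed sits on C9: a trifluoromethyl group in the trifluoromethyl member, a phenyl group in the phenyl member. On the left-hand side it stands on the ketone carbon, on the right-hand side on a ring carbon between O2 and C10. Either way it stands on an atom whose bonds change, next to O2, where O2-C4 forms, and with C10 between C9 and C6, where C6-O8 forms.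

Either member's reaction energy is a difference between the separate, relaxed molecules of the two sides: right-hand side less left-hand side; at neither level is a structure relaxed again: reactants and products stand as optimised at B3LYP-D3(BJ)/def2-SVP; the four reaction energies are electronic energies, computed for the gas phase; lower means further towards the negative; at 1.0 kcal/mol or less apart, two reaction energies are too close to call.

At B3LYP/def2-SVP the trifluoromethyl member shows a reaction energy of -31.4 kcal/mol, the phenyl member one of -32.8 kcal/mol: the phenyl member is lower in reaction energy by 1.4 kcal/mol.

The trifluoromethyl member has a reaction energy of -35.2 kcal/mol at B3LYP-D3(BJ)/def2-SVP, the phenyl member one of -36.9 kcal/mol; the two differ by 1.7 kcal/mol, with the phenyl member the lower.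

Subtracting the trifluoromethyl member's reaction energy from the phenyl member's gives the energy of a formal exchange: the phenyl member's reaction forwards, the trifluoromethyl member's backwards.

Putting B3LYP-D3(BJ)/def2-SVP in place of B3LYP/def2-SVP shifts the trifluoromethyl member's reaction energy by -3.8 kcal/mol and the phenyl member's by -4.1 kcal/mol; the difference between the two changes by 0.3 kcal/mol, from -1.4 kcal/mol to -1.7 kcal/mol.

The count for this class covers 824 pairs built from 468 reactions: signs aside, the median is 5.6 kcal/mol for a reaction energy's shift and 0.5 kcal/mol for a difference's change, and 1.1 kcal/mol bounds the change in eight pairs out of ten; for the 568 pairs that can be ranked at B3LYP/def2-SVP, the ranking at B3LYP-D3(BJ)/def2-SVP is the same in 499, reversed in 1 and too close to call in 68; this pair was itself counted.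

For one more pair from the class, carry the difference at B3LYP/def2-SVP over unchanged; eight times out of ten the difference at B3LYP-D3(BJ)/def2-SVP lies within 1.1 kcal/mol of that; the ranking is kept in 499 of 568 ranked pairs; for a single reaction energy the median shift is 5.6 kcal/mol, two times the difference's 0.5 kcal/mol or more; whether either level is right in itself, these counts do not say.

Held against that rule, this pair's difference changes by 0.3 kcal/mol, within the rule's 1.1 kcal/mol; and the phenyl member keeps the lower reaction energy from B3LYP/def2-SVP to B3LYP-D3(BJ)/def2-SVP.

How often such an estimate holds was counted on some computed cases of the class; for further cases it may hold less often.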